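Start with the ring of reacting atoms, five of them at the saddle point, in this step: `C1CC1[N+:6](=[CH2:5])[O-:7].[CH:8]#[CH:9]>>C1CC1[N:6]1[CH2:5][CH:8]=[CH:9][O:7]1`. Read the atoms round it: C5, N6 and O7 come from the one molecule, C8 and C9 from the other. What must happen? Two bonds form, C5-C8 and O7-C9. C5-N6 drops to a single bond, and C8-C9, triple on the left, is double on the right. N6 carries a positive formal charge and O7 a negative one on the left; on the right, both are neutral. The three-membered carbon ring on N6 stays as drawn. The step drawn here, read from left to right, is a 1,3-dipolar cycloaddition of a nitrone to an alkyne.

The saddle point and the minima on both sides were optimised at B3LYP-D3(BJ)/def2-SVP; every other level here is a single point on those structures. Two questions are open. How high is the saddle point above the two molecules? And how far does that number differ from level to level?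

One note on the energies: the setting, unless another is named: electronic energy, B3LYP-D3(BJ)/def2-SVP, the gas phase, with a barrier measured from the separated molecules. At the geometry's own level, the calculation finds a 9.2 kcal/mol barrier in electronic energy above the separated molecules at B3LYP-D3(BJ)/def2-SVP in the gas phase. Now swap the basis set alone. What do you get? You get an 8.2 kcal/mol barrier in electronic energy above the separated molecules at B3LYP-D3(BJ)/6-31G(d)//B3LYP-D3(BJ)/def2-SVP in the gas phase. Next, take a new functional and a new basis set. That single point brings a 13.6 kcal/mol barrier in electronic energy above the separated molecules at M06-2X/6-311+G(d,p)//B3LYP-D3(BJ)/def2-SVP in the gas phase. Swap the basis set once again, and you read a 14.6 kcal/mol barrier in electronic energy above the separated molecules at M06-2X/def2-TZVP//B3LYP-D3(BJ)/def2-SVP in the gas phase. One further functional remains, and it gives a 14.3 kcal/mol barrier in electronic energy above the separated molecules at ωB97X-D/6-311+G(d,p)//B3LYP-D3(BJ)/def2-SVP in the gas phase.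

Now the reaction energies, in the same order. You start from a reaction energy that comes to -51.2 kcal/mol in electronic energy between the separate, relaxed molecules of the two sides at B3LYP-D3(BJ)/def2-SVP in the gas phase. Beside it stands a reaction energy that comes to -54.0 kcal/mol in electronic energy between the separate, relaxed molecules of the two sides at B3LYP-D3(BJ)/6-31G(d)//B3LYP-D3(BJ)/def2-SVP in the gas phase. The next entry is a reaction energy that comes to -50.1 kcal/mol in electronic energy between the separate, relaxed molecules of the two sides at M06-2X/6-311+G(d,p)//B3LYP-D3(BJ)/def2-SVP in the gas phase. Then you have a reaction energy that comes to -49.5 kcal/mol in electronic energy between the separate, relaxed molecules of the two sides at M06-2X/def2-TZVP//B3LYP-D3(BJ)/def2-SVP in the gas phase. The series closes with a reaction energy that comes to -50.3 kcal/mol in electronic energy between the separate, relaxed molecules of the two sides at ωB97X-D/6-311+G(d,p)//B3LYP-D3(BJ)/def2-SVP in the gas phase.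

What happens to the barrier when you set each level against the geometry's own? Take the basis-set swap: in electronic energy in the gas phase, the change from B3LYP-D3(BJ)/def2-SVP to B3LYP-D3(BJ)/6-31G(d)//B3LYP-D3(BJ)/def2-SVP moves the barrier, counted from the separated molecules, by 1.0 kcal/mol: the two values count as about the same. Turn to the next single point: in electronic energy in the gas phase, the change from B3LYP-D3(BJ)/def2-SVP to M06-2X/6-311+G(d,p)//B3LYP-D3(BJ)/def2-SVP raises the barrier, counted from the separated molecules, by 4.4 kcal/mol. Its partner comes next: in electronic energy in the gas phase, the change from B3LYP-D3(BJ)/def2-SVP to M06-2X/def2-TZVP//B3LYP-D3(BJ)/def2-SVP raises the barrier, counted from the separated molecules, by 5.4 kcal/mol. For the remaining level, in electronic energy in the gas phase, the change from B3LYP-D3(BJ)/def2-SVP to ωB97X-D/6-311+G(d,p)//B3LYP-D3(BJ)/def2-SVP raises the barrier, counted from the separated molecules, by 5.1 kcal/mol.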